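Take the bonds you have to make and break in `CCC[CH2:8][OH:3].c1coc([CH:1]=[O:6])n1>>CCC[CH:8]=[O:3].c1coc([CH2:1][OH:6])n1`: H8-C1 and H3-O6 form, while H8-C8 and O3-H3 break. As drawn, from left to right, this step is an uncatalysed transfer of two hydrogens from an alcohol to a carbonyl group. What do you have on the left? One molecule is butanol, a straight chain of four carbons, and its end carbon C8 bears O3, H8 and one further hydrogen, with H3 on O3. The other is an aldehyde: C1 carries O6 through a double bond, bears one hydrogen, and is joined to an oxazole, a five-membered ring of three carbons, one oxygen and one nitrogen, at the ring carbon bonded to both the oxygen and the nitrogen. And the bonds between the heavy atoms? C8-O3 rises to a double bond and C1-O6 drops to a single bond. What do you have on the right? C8 is now the aldehyde carbon of butanal, with one hydrogen on it, and you find C1 bearing two hydrogens, one of them the former H8, and the hydroxyl oxygen O6, which holds the former H3. The structures are the gas-phase ones throughout, and a solvent model is laid on them in single-point calculations; all barriers rest on electronic energies from B3LYP-D3(BJ)/def2-SVP; every barrier is taken from the separated molecules. This step has a barrier of 19.5 kcal/mol in the gas phase and one of 21.4 kcal/mol in a conductor-like polarizable continuum model of acetonitrile: a change of +1.9 kcal/mol. With 249 steps of this class counted, the barrier shifts by a median of +2.4 kcal/mol, in eight of ten steps by +1.7 kcal/mol to +3.0 kcal/mol; this step is one of the counted; it lies within that span. When a further step of the class is taken up, the barrier in the conductor-like model of acetonitrile is estimated as the one in the gas phase plus 2.4 kcal/mol; that estimate has a margin of 0.7 kcal/mol, the span's greatest distance from the median; the margin speaks of the shift alone and leaves open whether the continuum model is right. On the present step 19.5 kcal/mol plus 2.4 kcal/mol comes out at 21.9 kcal/mol, while the conductor-like model of acetonitrile gives 21.4 kcal/mol; the two lie 0.5 kcal/mol apart, inside the margin; with nothing added the gap would be 1.9 kcal/mol. On the same geometries the more reliable ωB97M-V/def2-TZVP gives this step a gas-phase barrier of 27.5 kcal/mol.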